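A: Take `C[C:1](=[O:3])[C-:4](C)[N+:5]#[C:7]C1CC1>>C[c:1]1[o:3][c:7](C2CC2)[n:5][c:4]1C`: the bond to be made is C7-O3, and none is drawn as breaking.

B: What name does the step carry?

A: The step drawn here, read from left to right, is a ring closure of a C-acyl nitrile ylide to an oxazole.

B: Walk me through the drawing. Which atoms make up the ring of the product?

A: O3, C1, C4, N5 and C7, a ring of five atoms. C7 carries the cyclopropyl group, and C1 and C4 each carry a methyl group. The reactant has a formal minus charge on C4 and a formal plus charge on N5, and the product has no formal charges.

B: And the other bonds in that ring?

A: Draw the ring with localised bonds. C1-O3 drops to a single bond, and C4-C1 rises to a double bond. C7-N5 is drawn triple in the reactant and double in that drawing of the product.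

B: Where was the geometry found?

A: The saddle point and the minima on both sides were optimised at B3LYP-D3(BJ)/def2-SVP. The energies at M06-2X/def2-TZVP and ωB97M-V/def2-TZVP are single points on those geometries.

B: Two questions stay open. How high is the barrier at each level, and what does the reaction energy come to at each?

A: We need the convention for that. Unless something else is named, an energy here is an electronic energy at B3LYP-D3(BJ)/def2-SVP in the gas phase and a barrier is counted from the reactant at its lowest located minimum.

B: Start with the shift. What does going from the geometry's own level to ωB97M-V/def2-TZVP do to the barrier?

A: Set against B3LYP-D3(BJ)/def2-SVP, ωB97M-V/def2-TZVP//B3LYP-D3(BJ)/def2-SVP lowers the barrier, counted from the reactant at its lowest located minimum, by 1.1 kcal/mol; both barriers are in electronic energy in the gas phase.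

B: And the barriers themselves, level by level?

A: In the calculation, with the saddle point and the minima on both sides kept as optimised at B3LYP-D3(BJ)/def2-SVP, the barrier in electronic energy above the reactant at its lowest located minimum in the gas phase comes to 3.1 kcal/mol at B3LYP-D3(BJ)/def2-SVP, 4.1 kcal/mol at M06-2X/def2-TZVP and 2.0 kcal/mol at ωB97M-V/def2-TZVP.

B: Now the reaction energies, in the same order of levels.

A: The ring closure starts with a reaction energy of -41.0 kcal/mol in electronic energy between the reactant and the product, each at its lowest located minimum at B3LYP-D3(BJ)/def2-SVP in the gas phase.

B: And the two single-point levels?

A: Next comes a reaction energy of -47.8 kcal/mol in electronic energy between the reactant and the product, each at its lowest located minimum at M06-2X/def2-TZVP//B3LYP-D3(BJ)/def2-SVP in the gas phase. The last entry for the ring closure is a reaction energy of -49.5 kcal/mol in electronic energy between the reactant and the product, each at its lowest located minimum at ωB97M-V/def2-TZVP//B3LYP-D3(BJ)/def2-SVP in the gas phase.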